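`O=C1CC[N+:6](=[CH2:4])[N-:3]1.C1CC1[CH:2]=[CH2:5]>>O=C1CC[N:6]2[CH2:4][CH2:5][C@H:2](C3CC3)[N:3]12`

`O=C1CC[N+:6](=[CH2:4])[N-:3]1.COC(=O)[CH:2]=[CH2:5]>>COC(=O)[C@H:2]1[N:3]2C(=O)CC[N:6]2[CH2:4][CH2:5]1`

The two reactions shown share their class: either one, taken from left to right as drawn, is a 1,3-dipolar cycloaddition of an azomethine imine to an alkene.

The cyclopropyl member and the methoxycarbonyl member share one partner on the left-hand side: a five-membered ring of N3, N6, two methylene carbons and a carbonyl carbon, with a formal negative charge on N3, a formal positive charge on N6, and an exocyclic methylene end, C4, double-bonded to N6. The other partner in each is a monosubstituted alkene, with a terminal C5 double-bonded to C2. On the right-hand side stands a single bicyclic molecule, in which two five-membered rings share a nitrogen-nitrogen bond. Two bonds form, C4-C5 and N3-C2, and these close the new ring of N3, N6, C4, C5 and C2. C4-N6 drops to a single bond, C5-C2 drops to a single bond, and the formal charges on N3 and N6 are gone. The one group that is changed stands on C2, an atom whose bonds change: a cyclopropyl group in the cyclopropyl member, joined through a ring carbon, and a methoxycarbonyl group in the methoxycarbonyl member, joined through its carbonyl carbon. On the right-hand side it remains on C2, directly beside N3 and C5 in the new ring.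

Lower means further towards the negative; at 1.0 kcal/mol or less apart, two reaction energies are too close to call; either member's reaction energy is a difference between the separate, relaxed molecules of the two sides: right-hand side less left-hand side; neither the kind of energy nor the medium changes: each number is an electronic reaction energy in the gas phase; reactants and products keep the structures optimised at B3LYP-D3(BJ)/def2-SVP, at whichever level their energy is computed.

At B3LYP/def2-SVP, -38.3 kcal/mol is computed as the reaction energy of the cyclopropyl member, -33.3 kcal/mol as that of the methoxycarbonyl member; the cyclopropyl member's reaction energy is the lower of the two, by 5.0 kcal/mol.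

The cyclopropyl member has a reaction energy of -45.5 kcal/mol at B3LYP-D3(BJ)/def2-SVP, the methoxycarbonyl member one of -41.8 kcal/mol, so that the cyclopropyl member lies 3.7 kcal/mol lower.

Subtracting the cyclopropyl member's reaction energy from the methoxycarbonyl member's gives the energy of a formal exchange: the methoxycarbonyl member's reaction forwards, the cyclopropyl member's backwards.

From B3LYP/def2-SVP to B3LYP-D3(BJ)/def2-SVP, -7.2 kcal/mol is the shift of the cyclopropyl member's reaction energy and -8.5 kcal/mol that of the methoxycarbonyl member's; that takes the difference from +5.0 kcal/mol to +3.7 kcal/mol: a change of 1.3 kcal/mol.

For this class the count runs over 113 pairs, which draw on 146 reactions: a pair's difference changes by a median of 0.6 kcal/mol, against 8.4 kcal/mol for a reaction energy alone, both as sizes; in eight pairs out of ten the change is 1.3 kcal/mol or less; a lower member is named at B3LYP/def2-SVP in 79 pairs; at B3LYP-D3(BJ)/def2-SVP that member stays lower in 70, gives way in 1, and the call is too close in 8; this pair is part of that count.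

For one more pair from the class, the difference at B3LYP/def2-SVP is kept as the estimate at B3LYP-D3(BJ)/def2-SVP, with 1.3 kcal/mol either way covering eight cases out of ten; the ranking is kept in 70 of 79 ranked pairs; single reaction energies are shifted at least twice as much, 8.4 kcal/mol against 0.6 kcal/mol in the median; whether either level is right in itself, these counts do not say.

This pair: a change of 1.3 kcal/mol in the difference, within the 1.3 kcal/mol that covers eight pairs in ten; the cyclopropyl member stays the lower member, at B3LYP/def2-SVP and at B3LYP-D3(BJ)/def2-SVP.

How often such an estimate holds was counted on some computed cases of the class; for further cases it may hold less often.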